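The ring of atoms in which the bonds change has five members at the saddle point, and they come from the two molecules of `O=S(=O)(c1ccccc1)[CH:1]=[N+:6]=[N-:5].CO[C:3]#[CH:4]>>CO[C:3]1=[CH:4][C@H:1](S(=O)(=O)c2ccccc2)[N:6]=[N:5]1`. Going round it, the atoms are C1, N6, N5, C3 and C4. Three of them come from one molecule and two from the other.

Start with the left-hand molecule, `[N-:5]=[N+:6]=[CH:1]S(=O)(=O)c1ccccc1`. C1 carries one hydrogen and a phenylsulfonyl group, and it is the carbon end of a diazo group. N6 is the middle nitrogen, with a formal plus charge, and N5 is the outer nitrogen, with a formal minus charge. The right-hand molecule, `[CH:4]#[C:3]OC`, is built around a carbon-carbon triple bond, with a hydrogen on C4 and a methoxy group on C3.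

Now read across the arrow to `CO[C:3]1=[CH:4][C@H:1](S(=O)(=O)c2ccccc2)[N:6]=[N:5]1`. C1-C4 is a new bond, so the carbon end of the diazo group is joined to the hydrogen-bearing end of the triple bond. The other new bond is N5-C3, which puts the outer nitrogen on the carbon with the methoxy group. C1-N6 drops to a single bond. C4-C3 drops to a double bond. N5-N6 is drawn as a double bond on both sides of the arrow. Both formal charges are gone in the product. C1 now has four single bonds, to hydrogen, sulfur, C4 and N6, and the drawing gives it a fixed handedness. The phenylsulfonyl group stays on C1 and the methoxy group stays on C3, and the phenyl ring takes no part. Both new bonds belong to the same step, with one saddle point between the two molecules and the product. How high is that saddle point?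

No structure was relaxed in a solvent: each number there rests on single points at the gas-phase geometries and is set against the gas phase; energies are electronic, at B3LYP-D3(BJ)/def2-SVP, the barrier counted from the complex of the two partners; 0.5 kcal/mol or less counts as about the same. The ring closure comes out with a barrier of 20.1 kcal/mol in the gas phase. The conductor-like model raises the barrier by 0.9 kcal/mol in acetonitrile and raises it by 0.5 kcal/mol in toluene: the second counts as about the same as in the gas phase. SMD lowers the barrier by 0.5 kcal/mol in acetonitrile and lowers it by 1.1 kcal/mol in toluene: the first counts as about the same as in the gas phase. The two continuum models part most for toluene: SMD gives a barrier 1.6 kcal/mol lower than the conductor-like model. The charges are IAO charges. The labelled atoms are C1, the carbon with the phenylsulfonyl group, N6 and N5 of the diazo group, and C3 and C4 of the triple bond; at them C1-C4 and N5-C3 form, C1-N6 drops to a single bond and C4-C3 drops to a double bond. Signs aside, the labelled atoms bear 0.29 e less charge at the transition state than at the reactant end of the path. Of every 100 steps computed alike whose labelled atoms bear over 0.10 e less charge, signs aside, at the transition state, acetonitrile in the conductor-like model lowers the barrier in 30, leaves it about the same in 35 and raises it in 35: this step is one of the 35 with the higher barrier; in SMD acetonitrile leaves this step's barrier about the same.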